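`C[N:2](C)[C:8][CH2:3]C(F)(F)F`

A: One bond has to form, H3-C8, and one has to break, H3-C3. The step as drawn is `C[N:2](C)[C:8][CH2:3]C(F)(F)F>>C[N:2](C)/[CH:8]=[CH:3]\C(F)(F)F`.

B: What do the two carbons carry on the left?

A: C8 is bonded to N2 and to C3 and carries no hydrogen. C3 carries H3, a second hydrogen and the trifluoromethyl group. N2 carries two methyl groups.

B: And on the right?

A: The former H3 stands on C8, C3 keeps its second hydrogen and the trifluoromethyl group, and C3-C8 rises to a double bond. N2 stays bonded to C8, with both methyl groups in place.

B: Count the neighbours for me.

A: C8 has two neighbours on the left and three on the right. C3 has four on the left and three on the right. C3 and C8 are directly bonded, so H3 moves to the neighbouring atom.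

B: Give the step its name.

A: As drawn, from left to right, this step is a 1,2-shift of hydrogen in a singlet carbene.

B: What are the terms for any numbers?

A: The level is B3LYP-D3(BJ)/def2-SVP in the gas phase and the energies are given in electronic energy, unless something else is named; a barrier is counted from the minimum at the reactant end of the path. Bond orders are Wiberg bond orders in the IAO basis.

B: Take H3 now. Where does it stand between C3 and C8?

A: For H3-C8 and H3-C3, at 9% of the stretch of the path in which the bonds change the electronic energy at B3LYP-D3(BJ)/def2-SVP in the gas phase is 10.9 kcal/mol above the minimum at the reactant end of the path, with H3-C8 at 1.68 Å (bond order 0.07), H3-C3 at 1.13 Å (0.83).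

B: How high is the barrier that H3 has to cross between C3 and C8?

A: The calculation finds a barrier of 28.6 kcal/mol in electronic energy above the minimum at the reactant end of the path at B3LYP-D3(BJ)/def2-SVP in the gas phase. Beside it stands a barrier of 31.3 kcal/mol in electronic energy above the minimum at the reactant end of the path at ωB97M-V/def2-TZVP//B3LYP-D3(BJ)/def2-SVP in the gas phase.

B: Where does the transition state lie?

A: The transition state lies at 51% of the stretch of the path in which the bonds change.

B: And what is its position by the bond changes themselves?

A: Judged by how far the bond changes have come at the transition state, 48% on average (under 40% early, over 60% late), the transition state is central; the per cent of the stretch says where it lies on the way, which is another measure. The path has a single stage.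

B: Go on along the path. Where do H3-C8 and H3-C3 stand on the product side of the stretch?

A: For these two bonds, at 99% of the stretch of the path in which the bonds change the electronic energy at B3LYP-D3(BJ)/def2-SVP in the gas phase is 1.8 kcal/mol below the minimum at the reactant end of the path, with H3-C8 at 1.13 Å (bond order 0.88), H3-C3 at 1.74 Å (0.05). Mind you, the point at 99% of that stretch is not the path's end: its energy stands 36.1 kcal/mol above the minimum at the product end of the path. The step comes out with a -37.9 kcal/mol reaction energy in electronic energy between the minima at the two ends of the path at B3LYP-D3(BJ)/def2-SVP in the gas phase.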